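`COC(=O)[C:4]([C:3](C)=[CH2:5])=[CH2:1].FC(F)[CH:2]=[O:7]>>COC(=O)[C:4]1=[C:3](C)[CH2:5][O:7][C@H:2](C(F)F)[CH2:1]1`

`CO[C:4]([C:3](C)=[CH2:5])=[CH2:1].FC(F)[CH:2]=[O:7]>>CO[C:4]1=[C:3](C)[CH2:5][O:7][C@@H:2](C(F)F)[CH2:1]1`

The two reactions shown share their class: either one, taken from left to right as drawn, is a hetero-Diels-Alder reaction of a diene with a heterodienophile.

The methoxycarbonyl member and the methoxy member share the same aldehyde, in which C2 carries a difluoromethyl group and is joined to O7 by a double bond. They also share the frame of the diene: C1-C4 and C3-C5 are double bonds, C4-C3 is the single bond between them, and a methyl group sits on C3. The left-hand side of each reaction holds two separate molecules, the diene and the aldehyde. The right-hand side holds one molecule, built on a six-membered ring of C1, C4, C3, C5, O7 and C2. Two bonds form: C1-C2 and C5-O7 are new on the right-hand side, and they join the ends of the diene to the aldehyde. C2-O7 drops to a single bond, as do C1-C4 and C3-C5, and C4-C3 rises to a double bond. The one group that is changed stands on C4. The methoxycarbonyl member has a methoxycarbonyl group there, bonded through its carbonyl carbon; the methoxy member has a methoxy group, bonded through its oxygen. On the left-hand side, this group sits on an atom of both C1-C4 and C4-C3, bonds that change. On the right-hand side, it sits on the ring atom C4, at the double bond to C3 and next to C1, one end of the new bond C1-C2.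

What is compared throughout is the electronic reaction energy in the gas phase; lower means further towards the negative; at 1.0 kcal/mol or less apart, two reaction energies are too close to call; right-hand side less left-hand side, taken between the separate, relaxed molecules of the two sides: that is either member's reaction energy; the same structures, those optimised at B3LYP-D3(BJ)/def2-SVP, are used at both levels.

At B3LYP/def2-SVP, -34.4 kcal/mol is computed as the reaction energy of the methoxycarbonyl member, -27.1 kcal/mol as that of the methoxy member; the methoxycarbonyl member's reaction energy is the lower of the two, by 7.3 kcal/mol.

The methoxycarbonyl member has a reaction energy of -39.9 kcal/mol at B3LYP-D3(BJ)/def2-SVP, the methoxy member one of -32.5 kcal/mol, so that the methoxycarbonyl member lies 7.4 kcal/mol lower.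

On paper, the methoxy member's reaction forwards and the methoxycarbonyl member's backwards add up to an exchange, whose energy is the methoxy member's reaction energy less the methoxycarbonyl member's.

The shifts from B3LYP/def2-SVP to B3LYP-D3(BJ)/def2-SVP are -5.5 kcal/mol (the methoxycarbonyl member) and -5.4 kcal/mol (the methoxy member): the difference goes from +7.3 kcal/mol to +7.4 kcal/mol, a change of 0.1 kcal/mol.

From 1,358 reactions of this class 1,499 pairs were formed and counted: one reaction energy shifts by 6.8 kcal/mol and a pair's difference by 0.4 kcal/mol (median sizes); in eight pairs out of ten the difference changes by 1.3 kcal/mol at most; a lower member can be named at B3LYP/def2-SVP in 1,148 pairs: at B3LYP-D3(BJ)/def2-SVP the same member is lower in 1,013, the other in 6, and the call is too close in 129; the pairs counted for the class include this pair.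

If a pair is a new one of this class, estimate the difference at B3LYP-D3(BJ)/def2-SVP by the one at B3LYP/def2-SVP; eight times out of ten the two lie within 1.3 kcal/mol; the lower member stays the lower in 1,013 of 1,148 pairs that can be ranked; for a single reaction energy the median shift is 6.8 kcal/mol: at least twice a difference's 0.4 kcal/mol; agreement between the two settings is counted; the accuracy of either level is a separate matter.

This pair: a change of 0.1 kcal/mol in the difference, within the 1.3 kcal/mol that covers eight pairs in ten; and the methoxycarbonyl member keeps the lower reaction energy from B3LYP/def2-SVP to B3LYP-D3(BJ)/def2-SVP.

How often such an estimate holds was counted on some computed cases of the class; for further cases it may hold less often.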